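A: The forecaster could see the two drawn structures, the list of bonds that change, and the method that was to be used. It saw nothing of the computed geometry and none of the energies.

B: Then let us read the same drawings. The reactant is `C[O:5][C@H:9](O)/[CH:3]=[O+:4]\[O-:7]`, the product `C[O:5][CH:3]1[O:4][O:7][CH:9]1O`.

A: In the reactant O5 carries a methyl group and is bonded to C9, which also bears a hydroxyl group. C3 is double-bonded to O4, O4 has a formal positive charge, and O7 has a formal negative one. In the product C3, O4, O7 and C9 make a ring of four atoms. C9-O7 forms, C3-O5 forms, and C9-O5 breaks.

B: What did the forecaster make of C3?

A: The forecaster reasoned that C3 should be open to attack by a lone pair of O5 because the positive charge stands on the neighbouring O4. It thought that O5 could reach C3 while still held by C9.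

B: And of C9, once the methoxy group leaves it?

A: The forecaster expected C9 to take on cationic character as C9-O5 stretches. It reasoned that the hydroxyl group on C9 would stabilise that charge. It thought that O7 would then bond to C9.

B: What shape did it give to the saddle point?

A: The forecaster pictured O5 as a bridge between C3 and C9, with both distances stretched. It expected the forming C3-O5 contact to be slightly longer than the breaking C9-O5 one. With the ring bond only partly made, the transition state should in its view be central.

B: And the height?

A: The forecaster argued that three bonds changing at once and a four-membered peroxide ring should cost energy. It held that the hydroxyl group and the character of C3 would keep the cost below that of a bare methoxy shift.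

B: Now the computed geometry. What does the saddle point look like?

A: The reacting atoms form a ring of five atoms, and the calculation gives C9-O7 at 2.38 Å and C3-O5 at 1.69 Å and C9-O5 at 1.91 Å at the transition state.

B: Before the bond orders, a word on what they are.

A: Here by bond order is meant the Wiberg bond order in the IAO basis, by charge the IAO charge, at B3LYP-D3(BJ)/def2-SVP on the data set's geometries. The calculation gives a C3-O5 bond order of 0.56 at the transition state and a C9-O5 bond order of 0.37. For the ring bond it gives a C9-O7 bond order of 0.21.

B: How far has each bond come?

A: On that count C9-O7 has made 21% of its change in bond order, C3-O5 has made 52% of its change in bond order, and C9-O5 has made 63% of its change in bond order. As a mean, on average the three forming and breaking bonds stand at 46% of their change in bond order.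

B: Does the charge picture at C9 and O7 have numbers?

A: The calculation gives a charge of 0.24 e on C9 and a charge of -0.53 e on O7.

B: Then the energies. By what convention?

A: Throughout, energies are given in electronic energy at B3LYP-D3/TZVP in the gas phase, unless something else is named, and a barrier is counted from the reactant as the data set optimised it on its own. The energies are the RGD1 data set's own, at B3LYP-D3/TZVP; the set assigned the saddle point to this reaction with a trained classifier and reports no path followed from it at a DFT level; bond orders and charges are ours, at B3LYP-D3(BJ)/def2-SVP on the data set's geometries.

B: How high is the climb?

A: The calculation gives a 44.4 kcal/mol barrier in electronic energy at B3LYP-D3/TZVP in the gas phase (above the reactant as the data set optimised it on its own).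

B: And the two sides against each other?

A: It gives a reaction energy of -18.9 kcal/mol in electronic energy at B3LYP-D3/TZVP in the gas phase (between the molecules of the two sides, each as the data set optimised it on its own). For the way back it gives a reverse barrier of 63.2 kcal/mol in electronic energy at B3LYP-D3/TZVP in the gas phase (above the product as the data set optimised it on its own).

B: Now the guesses, one by one. The barrier?

A: On the barrier, the blind forecast of 32.0 kcal/mol for the barrier in electronic energy at B3LYP-D3/TZVP in the gas phase (above the reactant as the data set optimised it on its own) came out 12.4 kcal/mol too low.

B: The place of the saddle point?

A: There the blind forecast that the transition state would be central holds: the saddle point is central.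

B: The forming bond of the bridge?

A: For that bond, the blind forecast of 2.05 Å for C3-O5 at the transition state came out 0.36 Å too long.

B: And the breaking one?

A: For that one, the forecast of 1.95 Å for C9-O5 came out 0.04 Å too long, which counts as a hit.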